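`CC[C:4](C)=[N+:6]=[N-:7].C[C:3]#[C:9]c1cccnc1`

I look at the drawing. C4 carries a methyl group and an ethyl group, and it is doubly bonded to N6. N6 is bound to the terminal N7. C3 carries a methyl group. C9 carries the pyridyl ring. C3 and C9 share the triple bond. The reaction as drawn is `CC[C:4](C)=[N+:6]=[N-:7].C[C:3]#[C:9]c1cccnc1>>CC[C@@:4]1(C)[N:6]=[N:7][C:9](c2cccnc2)=[C:3]1C`. As drawn, from left to right, this step is a 1,3-dipolar cycloaddition of a diazo compound to an alkyne. Two bonds form: C4-C3 and N7-C9. C4-N6 drops to a single bond. C3-C9 drops to a double bond. The ring of the product has five atoms, and C4 keeps its methyl and ethyl groups.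

How high is the climb? The forecaster reasoned that the two alkyl groups made C4 the nucleophilic end of the dipole. It mistakenly reasoned that the pyridyl group would make C9 the electrophilic alkyne carbon, whereas an acceptor ring on C9 gives that role to the far carbon, C3. On that mistaken premise, the forecaster judged the pairing of C4 with C3 to be only a moderate electronic match. It thought the pyridyl group would still help by lowering the empty orbital of the alkyne. It argued that both partners would have to bend. It expected a barrier somewhat above that of the simplest cases. The forecaster also expected a strongly exothermic step. It mistook the dipole, a non-stabilised dialkyl diazo compound, for a stabilised one, and reasoned that such stabilisation and some lost conjugation would temper the exothermicity slightly.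

Now I fix my convention: unless something else is named, barriers are counted from the separated molecules and given in electronic energy, in the gas phase, at ωB97M-V/def2-TZVP//B3LYP-D3(BJ)/def2-SVP. The calculation gives a barrier of 13.4 kcal/mol in electronic energy above the separated molecules at ωB97M-V/def2-TZVP//B3LYP-D3(BJ)/def2-SVP in the gas phase. As for that climb, the blind forecast of 19.0 kcal/mol for the barrier in electronic energy above the separated molecules at ωB97M-V/def2-TZVP//B3LYP-D3(BJ)/def2-SVP in the gas phase proved 5.6 kcal/mol too high.

I move on to the kinds of energy. Zero-point energy is the vibrational energy a molecule keeps even at absolute zero. With it I reach a barrier of 14.4 kcal/mol in electronic energy with zero-point energy above the separated molecules at ωB97M-V/def2-TZVP//B3LYP-D3(BJ)/def2-SVP in the gas phase. Next I take a barrier of 13.8 kcal/mol in enthalpy above the separated molecules at ωB97M-V/def2-TZVP//B3LYP-D3(BJ)/def2-SVP in the gas phase. Then comes a barrier of 28.6 kcal/mol in free energy (harmonic, 1 atm) above the separated molecules at ωB97M-V/def2-TZVP//B3LYP-D3(BJ)/def2-SVP in the gas phase. I treat the low modes and get a barrier of 28.8 kcal/mol in free energy (low modes after Grimme, 1 atm) above the separated molecules at ωB97M-V/def2-TZVP//B3LYP-D3(BJ)/def2-SVP in the gas phase. I change the standard state and arrive at a barrier of 26.9 kcal/mol in free energy (low modes after Grimme, 1 M) above the separated molecules at ωB97M-V/def2-TZVP//B3LYP-D3(BJ)/def2-SVP in the gas phase.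

Now the starting point. So far I have counted from the separated molecules. The two partners can also form a complex, and I can count from that. I write down a barrier of 18.6 kcal/mol in electronic energy above the complex of the two partners at ωB97M-V/def2-TZVP//B3LYP-D3(BJ)/def2-SVP in the gas phase.

Where does the step lead? The path ends with a -55.0 kcal/mol reaction energy in electronic energy between the minima at the two ends of the path at ωB97M-V/def2-TZVP//B3LYP-D3(BJ)/def2-SVP in the gas phase. The separate molecules show a -60.1 kcal/mol reaction energy in electronic energy between the separate, relaxed molecules of the two sides at ωB97M-V/def2-TZVP//B3LYP-D3(BJ)/def2-SVP in the gas phase. The blind forecast of -45.0 kcal/mol for the reaction energy in electronic energy between the separate, relaxed molecules of the two sides at ωB97M-V/def2-TZVP//B3LYP-D3(BJ)/def2-SVP in the gas phase proved 15.1 kcal/mol too high.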